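Start with what sits on the reacting atoms. The methoxy member, as drawn: `COC(=O)[N-:4][N+:6](C)=[CH2:2].COC(=O)C[C:8]#[CH:7]>>COC(=O)C[C:8]1=[CH:7][CH2:2][N:6](C)[N:4]1C(=O)OC`. On the imine side, C2 is a bare methylene end bonded to N6, and N6 carries a methyl group and the formal positive charge. N4 carries the formal negative charge and an acyl group, here the methoxycarbonyl group. On the alkyne, C7 is the terminal carbon with its hydrogen, and C8 carries the methylene that leads to the ester group. C2-C7 forms, N4-C8 forms, C2-N6 drops to a single bond, and C7-C8 drops from a triple to a double bond. The product, `COC(=O)CC1=CCN(C)N1C(=O)OC`, holds a five-membered ring.

The other member changes one group: `[CH2:2]=[N+:6](C)[N-:4]C(=O)C(F)(F)F` has a trifluoromethyl group in place of the methoxy group on the carbonyl, with the same alkyne as partner. That group stands on no reacting atom. It sits on the carbonyl carbon bonded to N4, one atom off.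

The forecaster pictured the filled orbital of the azomethine imine meeting the empty orbital of the alkyne. It reasoned that the acyl group on N4 would govern how nucleophilic the imine is. The forecaster argued that the trifluoroacetyl group would pull more charge from N4 into its carbonyl. That should stabilize the separated molecule and lower its filled frontier orbital. The overlap with the alkyne should then be weaker, and N4 would be a poorer partner for C8. Bending N4 out of conjugation should also cost more. The forecaster expected the methoxy member to have the lower barrier and guessed the size of the gap.

The level is ωB97M-V/def2-TZVP//B3LYP-D3(BJ)/def2-SVP in the gas phase, the energies are given in electronic energy and a barrier is counted from the separated molecules, unless something else is named. The blind forecast that the methoxy member would have the lower barrier holds: the barrier in electronic energy above the separated molecules at ωB97M-V/def2-TZVP//B3LYP-D3(BJ)/def2-SVP in the gas phase for the methoxy member, 3.0 kcal/mol, is lower than that for the trifluoromethyl member, 8.7 kcal/mol. On the size, the blind forecast of 2.0 kcal/mol for the gap by which the methoxy member would lie below the other, both barriers taken in electronic energy above the separated molecules at ωB97M-V/def2-TZVP//B3LYP-D3(BJ)/def2-SVP in the gas phase, came out 3.7 kcal/mol too small. In the calculation, the barrier in electronic energy above the separated molecules at ωB97M-V/def2-TZVP//B3LYP-D3(BJ)/def2-SVP in the gas phase of the trifluoromethyl member lies 5.7 kcal/mol above that of the methoxy member.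

Now the transition states. Where on the path do they sit? The transition state is early in both members. The changed acyl group stands on N4. The bond to ask about is N4-C8, then C2-C7. By bond order is meant the Wiberg bond order in the IAO basis, by charge the IAO charge, at B3LYP-D3(BJ)/def2-SVP. The two members are about the same in the mean share of their change in bond order that the two forming bonds have made, the charge on N4 and the charge on C8, all at the transition state. For the two forming bonds of one member, at the transition state of the trifluoromethyl member, C2-C7 is further along than N4-C8. How evenly do the two bonds change? The synchronicity at the transition state of the trifluoromethyl member, 0.65, is smaller than that at the transition state of the methoxy member, 0.81.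

Now the carbon ends of C2-C7. At the methylene end, the charge on C2 at the transition state of the methoxy member, -0.15 e, is more negative than that at the transition state of the trifluoromethyl member, -0.12 e. At the alkyne end, the charge on C7 at the transition state of the trifluoromethyl member, -0.24 e, is more positive than that at the transition state of the methoxy member, -0.27 e.

Where does the step end? The reaction energy in electronic energy between the separate, relaxed molecules of the two sides at ωB97M-V/def2-TZVP//B3LYP-D3(BJ)/def2-SVP in the gas phase for the trifluoromethyl member, -62.2 kcal/mol, is higher than that for the methoxy member, -71.1 kcal/mol.

One more look at the two barriers, this time with the energies taken at the geometry's own level: the barrier in electronic energy above the separated molecules at B3LYP-D3(BJ)/def2-SVP in the gas phase for the trifluoromethyl member, 0.7 kcal/mol, is higher than that for the methoxy member, -3.5 kcal/mol.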